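The groups at the reacting atoms can be read straight off the drawn step, `COc1ccc([C:2](=[O:6])[CH:4]=[C:8]=[O:7])cc1.C[C:9]#[CH:10]>>COc1ccc(-[c:2]2[o:6][c:9](C)[cH:10][c:8](=[O:7])[cH:4]2)cc1`. The step drawn here, read from left to right, is a [4+2] cycloaddition of an alpha-oxoketene with an alkyne to a 4H-pyran-4-one. The left-hand molecule, `COc1ccc([C:2](=[O:6])[CH:4]=[C:8]=[O:7])cc1`, carries a para-methoxyphenyl ring on C2, and C2 is a ketone carbon, double-bonded to O6. Its neighbour C4 bears one hydrogen and is double-bonded to C8, the central carbon of the ketene group, which is also double-bonded to O7. The other reactant, `[CH:10]#[C:9]C`, is propyne: C9 carries the methyl group, C10 carries a hydrogen, and a triple bond links the two. On the right stands one molecule, `COc1ccc(-[c:2]2[cH:4][c:8](=[O:7])[cH:10][c:9](C)[o:6]2)cc1`, with a ring of six atoms, in which O6 has C2 and C9 as its neighbours and C8 lies opposite O6, between C4 and C10. Of these ring atoms, C2, O6, C4 and C8 belong to the left-hand molecule, and C9 and C10 to propyne. O7 stays outside the ring as the carbonyl oxygen on C8. Two bonds are new on the product side. O6-C9 forms between the ketone oxygen and the methyl-bearing alkyne carbon. C8-C10 forms between the central ketene carbon and the alkyne carbon with the hydrogen. The drawing has no bond that breaks. Four drawn bonds change their order instead. O6-C2 drops to a single bond. C4-C8 drops to a single bond. C2-C4 rises to a double bond. C9-C10 is a triple bond on the left and a double bond on the right. One set of geometries, optimised at B3LYP-D3(BJ)/def2-SVP, serves both levels; the energies are electronic, in the gas phase; reaction energies are differences between the separate, relaxed molecules of the two sides. The reaction energy of this step is -63.2 kcal/mol at B3LYP-D3(BJ)/def2-SVP, -55.9 kcal/mol at B3LYP-D3(BJ)/def2-TZVP; the shift is +7.3 kcal/mol. In this class, with 277 steps counted, shifts run from +7.0 kcal/mol to +8.8 kcal/mol in eight cases of ten, with a median of +7.7 kcal/mol; among those counted, this step lies inside that span. With a further step of this class in hand, add 7.7 kcal/mol to the value at B3LYP-D3(BJ)/def2-SVP, and the result estimates its reaction energy at B3LYP-D3(BJ)/def2-TZVP, usually to within 1.1 kcal/mol (how far the span above reaches from its median); such a margin covers the move from one level to the other and says nothing of the error left at the second. This step by the rule: -63.2 kcal/mol plus 7.7 kcal/mol comes to -55.5 kcal/mol, where B3LYP-D3(BJ)/def2-TZVP gives -55.9 kcal/mol, a gap of 0.4 kcal/mol, inside the margin.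

How often such an estimate holds was counted on some computed cases of the class; for further cases it may hold less often.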